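`C[C:7]#[N+:2][CH2-:8].C[C:5](C)=[N:6]C(F)(F)F>>C[C:7]1=[N:2][CH2:8][N:6](C(F)(F)F)[C:5]1(C)C`

`C[C:7]#[N+:2][CH2-:8].C[C:5](C)=[N:6]CC#N>>C[C:7]1=[N:2][CH2:8][N:6](CC#N)[C:5]1(C)C`

The two reactions shown share their class: either one, taken from left to right as drawn, is a 1,3-dipolar cycloaddition of a nitrile ylide to an imine.

One swap separates the two structures: the group on N6 is trifluoromethyl in the trifluoromethyl member and cyanomethyl in the cyanomethyl member. Left-hand side, both members: two separate molecules. One is the nitrile ylide, with a methyl on C7, a triple bond from C7 to N2, positive charge on N2 and negative charge on the methylene carbon C8. The other is the imine, with two methyls on C5, a double bond from C5 to N6, and the varied group on N6. Right-hand side: one molecule with a five-membered ring. Going round it: C7, N2, C8, N6, C5, then back to C7. New on the right are the bonds C7-C5 and C8-N6. C5-N6 drops to a single bond, the link from C7 to N2 is now a double bond, and the charges on N2 and C8 are gone. The varied group stands directly on N6 on both sides, an atom whose bonds change: an imine nitrogen on the left, a ring nitrogen on the right. In the trifluoromethyl member, N6 carries a carbon with three fluorines. In the cyanomethyl member, N6 carries a methylene carbon, and the cyano group stands on that methylene, one atom further off.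

Lower means more negative or less positive, and a lower member is named only where the two differ by more than 1.0 kcal/mol; the four reaction energies are computed at B3LYP-D3(BJ)/def2-SVP for the gas phase; both reaction energies are defined alike: the difference between the separate, relaxed molecules of the two sides, with the left-hand side subtracted; the four numbers rest on the structures optimised at B3LYP-D3(BJ)/def2-SVP, on which the harmonic frequencies are computed at the same level; free energy is meant at 298.15 K, with each molecule as an ideal gas at 1 atm; where two molecules become one, the free motion of two is traded for vibration in one, and the entropy so lost puts the reaction energy in free energy above the electronic one.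

The trifluoromethyl member has a reaction energy of -65.0 kcal/mol in electronic energy, the cyanomethyl member one of -62.6 kcal/mol; the difference comes to 2.4 kcal/mol, and the lower value belongs to the trifluoromethyl member.

Taken in free energy, the reaction energy is -44.7 kcal/mol in the trifluoromethyl member's case and -42.2 kcal/mol in the cyanomethyl member's: a difference of 2.5 kcal/mol, and the trifluoromethyl member lies lower.

The difference, the cyanomethyl member's reaction energy less the trifluoromethyl member's, is itself a reaction energy: that of a formal exchange, the cyanomethyl member's reaction run forwards and the trifluoromethyl member's run backwards.

The shifts from electronic energy to free energy are +20.3 kcal/mol (the trifluoromethyl member) and +20.4 kcal/mol (the cyanomethyl member); the difference reads +2.4 kcal/mol in electronic energy and +2.5 kcal/mol in free energy and so changes by 0.1 kcal/mol.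

In this class, where 41 pairs of 41 reactions are counted, a reaction energy shifts by 19.2 kcal/mol in the median, a difference by 0.3 kcal/mol (sizes only); eight in ten differences change by 0.5 kcal/mol at most; a lower member is named in electronic energy in 35 pairs; in free energy that member stays lower in 32, gives way in none, and the call is too close in 3; this pair is part of that count.

If the pair is a new one of this class, take the difference in free energy to be its value in electronic energy: within 0.5 kcal/mol of that value eight times out of ten; in 32 of the 35 ranked pairs the lower member stays the same; the 0.3 kcal/mol of a difference compares with 19.2 kcal/mol for a reaction energy on its own: at least double; agreement between the two settings is counted; the accuracy of the harmonic treatment is a separate matter.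

Carried over unchanged, this pair's difference would be off by 0.1 kcal/mol, within the 0.5 kcal/mol allowed; the trifluoromethyl member stays the lower member, in electronic energy and in free energy.

How often such an estimate holds was counted on some computed cases of the class; for further cases it may hold less often.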